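Given the step `C/[N+:2]([CH2-:6])=[CH:8]/[C:1](C)=O.CNC(=O)[CH:5]=[CH2:3]>>CNC(=O)[C@H:5]1[CH2:6][N:2](C)[C@H:8]([C:1](C)=O)[CH2:3]1`, how high is its barrier and what does its transition state look like?

The forecaster could see the structures, the bonds that change, the level, the medium and the question; it could see no number of the calculation. As drawn, from left to right, this step is a 1,3-dipolar cycloaddition of an azomethine ylide to an alkene. Partner A is `[CH2-:6]/[N+:2](C)=[CH:8]\[C:1](C)=O`, which bears C1, N2, C6 and C8, and partner B is `[CH2:3]=[CH:5]C(=O)NC`, which bears C3 and C5. N2 carries a methyl group and stands between C6 and C8. C8 carries the acetyl group, while C6 is a bare methylene end. On the other side, C5 carries the methylcarbamoyl group and C3 is the terminal carbon. Two bonds form, C8-C3 and C6-C5, and C3-C5 and N2-C8 each drop to a single bond. The product `CNC(=O)[C@@H]1C[C@@H](C(C)=O)N(C)C1` holds a five-membered ring with one nitrogen in it.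

The forecaster reasoned that C6 should be the nucleophilic end of partner A. It reasoned that C8 should be a much weaker donor, with its charge spread into the ketone carbonyl. The forecaster expected C3 to be the electrophilic site of partner B, because the amide carbonyl should draw electron density through C5. The forecaster expected the bond into the terminal carbon to run ahead, so C8-C3 should be the shorter bond at the transition state and C6-C5 should lag, since C5 would be more substituted and less electron-poor. The forecaster judged that the transition state should be early, with both forming bonds still long, because partner A should be a reactive dipole and partner B a decent acceptor. For the barrier above the complex, the forecaster reasoned that tying the two partners together should add an entropic cost to the electronic barrier.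

Now the answer, beginning with the geometry. The optimised saddle point has a C8-C3 distance of 2.28 Å at the transition state. The forecast of 2.22 Å for C8-C3 was 0.06 Å too short, which counts as a hit. The other new bond comes to a C6-C5 distance of 2.35 Å. The forecast of 2.45 Å for C6-C5 was 0.10 Å too long, which counts as a hit. Set side by side, C8-C3 at the transition state, 2.28 Å, is shorter than C6-C5, 2.35 Å. The finished ring carries a C8-C3 distance of 1.56 Å at the product end of the path and a C6-C5 distance of 1.58 Å.

How much of each bond exists at the saddle point is a question of electrons, and distances alone leave it open. By bond order is meant the Wiberg bond order in the IAO basis, by charge the IAO charge, at B3LYP-D3(BJ)/def2-SVP. The path runs in one stage, and along the path C8-C3 and C6-C5 change together. The saddle point carries C8-C3 with a bond order of 0.34 at the transition state and C6-C5 with a bond order of 0.29. Within the partners, the same structure has C3-C5 with a bond order of 1.52, C8-C1 with a bond order of 1.12 and C6-N2 with a bond order of 1.40. C8-C3 has made 32% of its change in bond order, and C6-C5 has made 29% of its change in bond order. C8-C3 and C6-C5 are about equally far along at the transition state. The two forming bonds have made 30% of their change in bond order on average at the transition state. The blind forecast that the transition state would be early holds: the transition state is early.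

How much charge crosses between the partners at this point? Partner A has given up 0.17 e of charge at the transition state, and partner B has taken up 0.17 e of charge at the transition state. For the frontier orbitals of the two partners, the calculation places the HOMO of partner A at -5.2 eV at B3LYP-D3(BJ)/def2-SVP and the HOMO of partner B at -6.9 eV at B3LYP-D3(BJ)/def2-SVP. Their empty counterparts are the LUMO of partner A at -1.3 eV at B3LYP-D3(BJ)/def2-SVP and the LUMO of partner B at -1.0 eV at B3LYP-D3(BJ)/def2-SVP. The gap from the HOMO of partner B to the LUMO of partner A at B3LYP-D3(BJ)/def2-SVP, 5.6 eV, is larger than the gap from the HOMO of partner A to the LUMO of partner B at B3LYP-D3(BJ)/def2-SVP, 4.2 eV.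

The remaining questions concern energy. Energies are given in free energy (low modes after Grimme, 1 atm) at ωB97M-V/def2-TZVP//B3LYP-D3(BJ)/def2-SVP in the gas phase and a barrier is counted from the complex of the two partners, unless something else is named. Bringing the partners to the geometry of the saddle point has its price: the electronic distortion energy of partner B at B3LYP-D3(BJ)/def2-SVP in the gas phase, 7.2 kcal/mol, is smaller than that of partner A, 10.9 kcal/mol. Against this stands an electronic interaction energy of -24.8 kcal/mol between the two distorted partners at the transition state at B3LYP-D3(BJ)/def2-SVP in the gas phase. Over the whole step, the calculation arrives at a reaction energy that comes to -39.3 kcal/mol in free energy (low modes after Grimme, 1 atm) between the minima at the two ends of the path at ωB97M-V/def2-TZVP//B3LYP-D3(BJ)/def2-SVP in the gas phase.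

The barrier itself remains. One set of structures, the saddle point and the minima on both sides as optimised at B3LYP-D3(BJ)/def2-SVP, gives a barrier in free energy (low modes after Grimme, 1 atm) above the complex of the two partners in the gas phase of 7.0 kcal/mol at B3LYP-D3(BJ)/def2-SVP, 6.5 kcal/mol at B3LYP-D3(BJ)/6-31G(d), 7.8 kcal/mol at M06-2X/6-311+G(d,p), 5.9 kcal/mol at PBE0-D3(BJ)/def2-TZVP and 8.4 kcal/mol at ωB97M-V/def2-TZVP. The blind forecast of 19.0 kcal/mol for the barrier in free energy (low modes after Grimme, 1 atm) above the complex of the two partners at ωB97M-V/def2-TZVP//B3LYP-D3(BJ)/def2-SVP in the gas phase was 10.6 kcal/mol too high.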